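Which groups sit on the reacting atoms? The reaction as drawn is `C/[N:5]=[N+:2](\C)[N-:3]c1cccc(Cl)c1.Br[C:7]#[CH:1]>>C[N:5]1[N:2](C)[N:3](c2cccc(Cl)c2)[C:7](Br)=[CH:1]1`. N5 carries a methyl group, and its neighbour N2 carries another. N3 carries a phenyl ring with a chlorine meta to the carbon bonded to N3. In the alkyne, C7 carries a bromine and C1 a hydrogen.

As drawn, from left to right, this step is a 1,3-dipolar cycloaddition of an azimine to an alkyne.

What is each molecule on the left side? The azimine is an open chain of three nitrogens with N2 at its centre. N5 is joined to N2 by a double bond, N2 bears a formal positive charge and N3 a formal negative charge. The alkyne has two carbons, C1 and C7, joined by a triple bond.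

What stands on the right side? There is one neutral molecule, a five-membered ring of three nitrogens and two carbons. Read round the ring, its atoms are N5, N2, N3, C7 and C1.

Which bonds are new? N5-C1 forms, and N3-C7 forms. The bromine-bearing carbon is therefore bonded to the nitrogen with the aryl group, and the hydrogen-bearing carbon to a nitrogen with a methyl group.

Which bonds are gone? No pair of bonded atoms is parted as drawn. N5-N2 drops to a single bond. The triple bond C1-C7 of the alkyne stands as a double bond in the ring.

What becomes of the formal charges? The positive charge on N2 and the negative charge on N3 are both absent from the product as drawn.

The comparison is of electronic energies in the gas phase; a reaction energy is the difference between the separate, relaxed molecules of the two sides; one set of geometries, optimised at B3LYP-D3(BJ)/def2-SVP, serves both levels.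

For this step the calculation gives a reaction energy of -60.9 kcal/mol at B3LYP/def2-SVP and of -69.3 kcal/mol at B3LYP-D3(BJ)/def2-SVP, a shift of -8.4 kcal/mol.

For this class (413 counted steps), shifts run from -9.8 kcal/mol to -6.8 kcal/mol in eight cases of ten, with a median of -8.1 kcal/mol; this step is among those counted and lies inside that span.

As to a further step of the class, the reaction energy at B3LYP-D3(BJ)/def2-SVP is estimated as the one at B3LYP/def2-SVP less 8.1 kcal/mol, give or take 1.7 kcal/mol, as far as that span reaches from the median; such a margin covers the move from one level to the other and says nothing of the error left at the second.

Applied to this step, the rule turns -60.9 kcal/mol into -69.0 kcal/mol (less 8.1 kcal/mol); the value computed at B3LYP-D3(BJ)/def2-SVP is -69.3 kcal/mol; the difference, 0.3 kcal/mol, is inside the margin.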